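We begin at the reactant end of the path, with the two molecules as drawn and every bond still in place. The reaction on the board is `CC/[CH:6]=[N+:7](/C)[O-:8].CC(=O)O[CH:4]=[CH2:3]>>CC[C@H:6]1[N:7](C)[O:8][CH2:3][C@@H:4]1OC(C)=O`. On the left stands `CC/[CH:6]=[N+:7](/C)[O-:8]`. C6 carries an ethyl group and a hydrogen and is double-bonded to N7; N7 carries a methyl group and the formal positive charge, and O8, single-bonded to N7, carries the formal negative charge. Beside it stands `CC(=O)O[CH:4]=[CH2:3]`. Here C4 holds the acetoxy group through its oxygen and is double-bonded to C3, a methylene end.

As drawn, from left to right, this step is a 1,3-dipolar cycloaddition of a nitrone to an alkene.

Let us read off what the drawing demands. Two bonds form, C6-C4 and O8-C3. C6-N7 drops to a single bond, and C4-C3 drops to a single bond. The drawn product has a ring of five atoms, in the sequence C6, N7, O8, C3, C4, with the ethyl group still on C6, the methyl group still on N7 and the acetoxy group still on C4. The oxygen O8 is bonded to C3 in the product, and C6 to C4, the carbon that holds the acetoxy group. The transition state we follow is endo, with the acetoxy group as the reference group.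

We need our terms for the energies and the bonds from here on. Here the level is B3LYP-D3(BJ)/def2-SVP in the gas phase, energies are told in electronic energy and a barrier is measured from the complex of the two partners, save where something else is named. Bond orders are Wiberg bond orders in the IAO basis and charges are IAO charges.

Now we walk along the path from the reactant end. Our eyes stay on C6 and C4, and on O8 and C3, the two pairs of atoms that the drawing joins. At 26% of the stretch of the path in which the bonds change, the electronic energy at B3LYP-D3(BJ)/def2-SVP in the gas phase is 11.2 kcal/mol above the complex of the two partners, with C6-C4 at 2.40 Å (bond order 0.15), O8-C3 at 2.33 Å (0.15).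

Where does the transition state lie? In the calculation, 49% of the stretch of the path in which the bonds change lies before the transition state. How high does it stand? The calculation finds a barrier that comes to 16.0 kcal/mol above the complex of the two partners, in electronic energy at B3LYP-D3(BJ)/def2-SVP in the gas phase. Right beside it we set a barrier that comes to 19.1 kcal/mol above the complex of the two partners, in electronic energy at ωB97M-V/def2-TZVP//B3LYP-D3(BJ)/def2-SVP in the gas phase. How far have the forming bonds come at that saddle point? At the transition state the two forming bonds stand, on average, at 40% of their change in bond order; under 40% counts as early and over 60% as late, so it is central; the per cent of the stretch measures something else, the place on the way.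

Along the path the bonds change in one stage.

Beyond the transition state we turn back to C6-C4 and O8-C3, the two new bonds. At 73% of the stretch of the path in which the bonds change, the electronic energy at B3LYP-D3(BJ)/def2-SVP in the gas phase is 6.9 kcal/mol above the complex of the two partners, with C6-C4 at 1.84 Å (bond order 0.74), O8-C3 at 1.88 Å (0.67). At 73% of that stretch the path is not yet at its end: the energy there lies 28.8 kcal/mol above the minimum at the product end of the path. For the step as drawn, we have a reaction energy of -21.9 kcal/mol between the minima at the two ends of the path, in electronic energy at B3LYP-D3(BJ)/def2-SVP in the gas phase.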